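As drawn in `C[C:1]1(C)[O:7][CH:3]=[C:8]1c1cc(F)cc(F)c1>>C[C:1](C)=[C:8](c1cc(F)cc(F)c1)[CH:3]=[O:7]`, two methyl groups sit on C1, and a phenyl ring with two fluorine atoms, each meta to the point of attachment, sits on C8. C3 bears one hydrogen. The reactant is a four-membered ring of one oxygen and three carbon atoms, a cyclic enol ether with one carbon-carbon double bond in the ring. Within that ring, C1 is saturated and bonded to O7 and C8, O7 is bonded to C3, and a double bond joins C3 to C8. The single bond O7-C1 breaks, and the ring opens. O7-C3 rises to a double bond, and C3 is now the carbon of an aldehyde group, bearing O7 and its hydrogen. C3-C8 drops to a single bond, and C8 now carries that aldehyde group as a substituent. C8-C1 rises to a double bond, the new alkene of the open-chain product, and C1 now has no bond to oxygen. The product is an unsaturated aldehyde, and the fluorinated phenyl ring is the one ring in it. This reaction's class has a card (a summary in numbers, counted over reactions of one class), which rests on 58 reactions of our own computing; each is, as drawn, a four-electron ring opening of a 2H-oxete; without exception they start from 2H-oxete, 3-methyl-2H-oxete, or a 2,2-dimethyl-2H-oxete with a group at position 3. Energies are electronic energies at ωB97M-V/def2-TZVP//B3LYP-D3(BJ)/def2-SVP in the gas phase; a barrier counts from the minimum at the reactant end of the path. Eight of ten barriers of the card lie between 25.6 kcal/mol and 30.1 kcal/mol; the median is 27.9 kcal/mol. On its own members, one left out at a time, the card's estimate errs by 1.4 kcal/mol on the mean and stays within two kcal/mol for 76% of them. Without this reaction in the count the card's median, its estimate, is 28.0 kcal/mol. 27.8 kcal/mol is the barrier from this reaction's own calculation. Held against the range that eight in ten of the card's barriers fill, this barrier lies inside it. Estimate and calculation lie 0.2 kcal/mol apart, the estimate too high; on the mean the card errs by 1.4 kcal/mol, so this miss is the smaller. At the saddle point, eight of ten of the card's reactions show O7-C1 at 2.06 Å to 2.12 Å; estimate 2.09 Å, calculation 2.09 Å.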